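We start with the drawing on the board: `N#C[C:4]#[N+:5][O-:6].C1CC[C:8](=[S:7])C1>>N#C[C:4]1=[N:5][O:6][C:8]2(CCCC2)[S:7]1`. On the left, C4 carries a cyano group and is bonded to N5 by a triple bond. N5 bears the formal positive charge, and O6, bonded to it, bears the formal negative charge. In the other partner, S7 is doubly bonded to C8, and C8 is a member of a ring of five carbon atoms. On the right, C4, N5, O6, C8 and S7 make up a new ring of five atoms, and C8 belongs to both rings.

Two bonds form: C4-S7 and O6-C8. S7-C8 drops to a single bond, and C4-N5 is drawn triple on the left and double on the right. As drawn, from left to right, this step is a 1,3-dipolar cycloaddition of a nitrile oxide to a thiocarbonyl group.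

The saddle point between the two sides comes from an optimisation at B3LYP-D3(BJ)/def2-SVP, and there the reacting atoms form a ring of five atoms. The minima on both sides come from that level too, and every other level we look at is a single point on those structures. How high is the saddle point at each level? What reaction energy belongs to each? How far does each barrier lie from the one at the geometry's own level?

As for the energies, the setting, unless another is named: electronic energy, B3LYP-D3(BJ)/def2-SVP, the gas phase, with a barrier measured from the separated molecules. For the geometry's own level, the calculation gives a barrier that comes to 2.8 kcal/mol above the separated molecules, in electronic energy at B3LYP-D3(BJ)/def2-SVP in the gas phase. Next on the board we write a barrier that comes to 4.5 kcal/mol above the separated molecules, in electronic energy at B3LYP-D3(BJ)/def2-TZVP//B3LYP-D3(BJ)/def2-SVP in the gas phase. The third entry is a barrier that comes to 6.8 kcal/mol above the separated molecules, in electronic energy at M06-2X/6-31G(d)//B3LYP-D3(BJ)/def2-SVP in the gas phase. The fourth entry is a barrier that comes to 6.6 kcal/mol above the separated molecules, in electronic energy at ωB97M-V/def2-TZVP//B3LYP-D3(BJ)/def2-SVP in the gas phase.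

Now the two ends of the step, in the same order of levels. We begin with a -36.3 kcal/mol reaction energy between the separate, relaxed molecules of the two sides, in electronic energy at B3LYP-D3(BJ)/def2-SVP in the gas phase. The second line of this column holds a -34.7 kcal/mol reaction energy between the separate, relaxed molecules of the two sides, in electronic energy at B3LYP-D3(BJ)/def2-TZVP//B3LYP-D3(BJ)/def2-SVP in the gas phase. Under it we enter a -47.0 kcal/mol reaction energy between the separate, relaxed molecules of the two sides, in electronic energy at M06-2X/6-31G(d)//B3LYP-D3(BJ)/def2-SVP in the gas phase. The column closes with a -46.9 kcal/mol reaction energy between the separate, relaxed molecules of the two sides, in electronic energy at ωB97M-V/def2-TZVP//B3LYP-D3(BJ)/def2-SVP in the gas phase.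

Back to the barriers, each now set against the geometry's own level. For the entry with the basis set changed, from B3LYP-D3(BJ)/def2-SVP to B3LYP-D3(BJ)/def2-TZVP//B3LYP-D3(BJ)/def2-SVP the barrier, counted from the separated molecules, rises by 1.7 kcal/mol; both barriers are in electronic energy in the gas phase. For the next entry, from B3LYP-D3(BJ)/def2-SVP to M06-2X/6-31G(d)//B3LYP-D3(BJ)/def2-SVP the barrier, counted from the separated molecules, rises by 4.0 kcal/mol; both barriers are in electronic energy in the gas phase. And for the remaining entry, from B3LYP-D3(BJ)/def2-SVP to ωB97M-V/def2-TZVP//B3LYP-D3(BJ)/def2-SVP the barrier, counted from the separated molecules, rises by 3.8 kcal/mol; both barriers are in electronic energy in the gas phase.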